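Drawn as `[H]/N=[C:13](\[N:6]=[CH:10]/N)[CH:11](C)[CH3:1]>>C[CH:11]=[CH2:1].N=[C:13]=[N:6][CH2:10]N`, the first reaction carries six named atoms, and each has its own place in the reactant `[H]/N=[C:13](\[N:6]=[CH:10]/N)[CH:11](C)[CH3:1]`. C13 is a carbon with three neighbours: a doubly bonded nitrogen that bears one hydrogen, the singly bonded N6, and C11. N6 is a nitrogen with two neighbours, held to C13 by a single bond and to C10 by a double bond. C10 stands at the end of that arm of the molecule and bears one hydrogen and an amino group. C11 is the branching carbon of an isopropyl group, with one hydrogen, one methyl group and C1 on it, and its fourth bond runs to C13. C1 is the carbon of the other methyl group of that isopropyl unit, and H1 is one of the three hydrogens on C1.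

Read bond by bond, the named atoms make one open chain: H1 on C1, C1 on C11, C11 on C13, C13 on N6, N6 on C10. H1 and C10 are its two ends. The transition state joins these ends: the reacting atoms form a ring of six atoms.

Two bonds break and one forms. C1-H1 breaks and C10-H1 forms, which carries H1 from one end of the chain to the other. C11-C13 breaks, and one molecule becomes two. Three other bonds change their order, all of them inside the chain. C11-C1 rises to a double bond. C13-N6 rises to a double bond. C10-N6 drops to a single bond.

One product is `C[CH:11]=[CH2:1]`, which is propene. C11 and C1 now share a double bond, and the methyl group on C11 is still there. The other product is `N=[C:13]=[N:6][CH2:10]N`. Here C13 has two double bonds, one to the nitrogen with its hydrogen and one to N6: a carbodiimide unit. C10 has become a saturated carbon with N6, the amino group and two hydrogens on it, and H1 is one of those two. What stands at the end that was absent at the start is an alkene, a carbon with two double bonds to nitrogen, and a C10 with four single bonds.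

Drawn as `C[CH:3]([C:2]#N)[C:7](O)(O)[OH:9]>>C[CH:3]=[C:7](O)O.N#[C:2][OH:9]`, the second reaction carries four named atoms, and they stand in the reactant `C[CH:3]([C:2]#N)[C:7](O)(O)[OH:9]`. C3 is a carbon with one hydrogen, one methyl group and two other neighbours, C2 and C7. C2 is the carbon of a cyano group, tied to its nitrogen by a triple bond. C7 is a carbon that holds three hydroxy groups beside its bond to C3. O9 is the oxygen of one of those three hydroxy groups, and it keeps its hydrogen throughout.

Bond by bond, these atoms also make an open chain: O9 on C7, C7 on C3, C3 on C2. O9 and C2 are its ends, and the transition state joins them: the reacting atoms form a ring of four atoms.

Again two bonds break and one forms. C3-C2 breaks, and the cyano group leaves the carbon that held it. C7-O9 breaks and O9-C2 forms, which carries the hydroxy group from C7 to the cyano carbon. One other bond changes its order: C7-C3 rises to a double bond. The triple bond of the cyano group is drawn on both sides.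

One product is `C[CH:3]=[C:7](O)O`. C3 and C7 share a double bond there; C3 still bears its methyl group and its hydrogen, and C7 still bears two hydroxy groups. The other product is `N#[C:2][OH:9]`, which is cyanic acid: C2 keeps its triple bond to nitrogen and now holds O9 with its hydrogen. New at the end are a carbon-carbon double bond with two hydroxy groups at one of its ends, and a bond from oxygen to the carbon of the triple bond.

Side by side, the two drawings share a plan. Each reactant has eight heavy atoms. Each is one molecule that ends as two. Each gives up a single bond between two carbons, and each ends with a new double bond between two carbons in one of its products. In each, something passes from one part of the molecule to the other in the same step that splits it.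

The differences are plain too. What travels in the first reaction is a lone hydrogen, from carbon to carbon; what travels in the second is a hydroxy group, from carbon to carbon. The ring of reacting atoms has six members in one and four in the other. The first reactant holds three nitrogens and two methyl groups and no oxygen; the second holds three oxygens, one nitrogen and one methyl group. The first reaction rearranges a chain of double and single bonds between carbon and nitrogen; in the second, the triple bond stands apart from the changes.

Reading the changing bonds off both drawings, one or more of the bonds that form or break in the first reaction end at a hydrogen atom, in the second reaction none does; both start from one molecule and end as more than one; the two are paired because their electronic barriers lie within 5.0 kcal/mol, their heavy atoms within three, they share no molecule and are not of one class.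

All barriers here stand at ωB97M-V/def2-TZVP on geometries from B3LYP-D3(BJ)/def2-SVP in the gas phase; each barrier is counted from the minimum at the reactant end of the path. A frequency calculation at B3LYP-D3(BJ)/def2-SVP gives the zero-point and thermal terms; the temperature is 298.15 K.

The first reaction's barrier in kcal/mol: electronic energy 74.5; with zero-point energy 70.1; enthalpy 69.8; free energy (harmonic, 1 atm) 70.6; free energy (low modes after Grimme, 1 M) 70.3.

For the second reaction, in kcal/mol: 69.8 in electronic energy, 68.4 with zero-point energy, 68.1 as an enthalpy, 68.7 as a free energy (harmonic, 1 atm), 68.8 as a free energy (low modes after Grimme, 1 M).

Moving the standard state from 1 atm to 1 M leaves both free-energy barriers as they are: in each reaction one species goes in and one saddle point comes out. Apart from the standard state, the last step moves the first reaction's barrier by -0.3 and the second's by +0.1 kcal/mol: the low modes' treatment after Grimme.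

The first reaction's barrier is the higher in both: by 4.7 kcal/mol in electronic energy and by 1.5 kcal/mol in free energy (low modes after Grimme, 1 M), a gap narrower by 3.2 kcal/mol. Step by step, the first reaction's barrier less the second's changes by -3.0 with zero-point energy, by 0.0 on the way to enthalpy, by +0.2 on the way to free energy and by -0.4 kcal/mol in the last step: together -3.2 kcal/mol, from +4.7 kcal/mol in electronic energy to +1.5 kcal/mol in free energy (low modes after Grimme, 1 M); a plus raises the first reaction's barrier against the second's. The largest of the four parts is that of zero-point energy; that step leads in 81 of every 100 pairs of this kind (a hydrogen at the changing bonds in one reaction alone; both from one molecule to more than one) drawn as this one is, computed alike, in which one step leads at all. With zero-point energy the first reaction's barrier changes by -4.4 and the second reaction's by -1.4 kcal/mol: the lower step, by 3.0 kcal/mol, is the first reaction's.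

C1-H1 sits on a methyl carbon of the isopropyl group in the reactant, at the end of the chain that runs on through C11 and C13 to C10.

Counted on the two drawings, above 2,500 cm-1 the first reaction has eleven modes in the reactant and ten at the saddle point, the second seven and seven; in both the first count equals the number of bonds to hydrogen atoms; the first reaction has one such mode fewer at its saddle point and one bond to hydrogen that breaks, C1-H1; the second reaction has none fewer and none that breaks.

Taking the bonds to hydrogen in the two drawn molecules and then everything else, of the two zero-point steps the modes above 2,500 cm-1 give -4.3 in the first reaction and -0.6 kcal/mol in the second, 3.7 kcal/mol apart, the lower in the first reaction; all other modes together give -0.1 in the first and -0.8 kcal/mol in the second.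

In this pair a hydrogen passes between two carbons in the first reaction alone, and the zero-point step is the lower where a hydrogen is among the atoms whose bonds form or break, as in 82 of 100 pairs of this kind; here every pair of the kind is counted, whichever step leads, and only the two zero-point steps are compared.

The modes above 2,500 cm-1 are the stretches of the bonds to hydrogen; in the first reaction the hydrogen whose bond breaks has no such stretch at the saddle point, and that stretch's zero-point energy comes off the barrier; of the 3.7 kcal/mol that the modes above 2,500 cm-1 put between the two zero-point steps, all other modes together take back 0.7 kcal/mol.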